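How high is the barrier when this molecule turns about its central bond? Begin with the drawing, and take your time over it: `c1c(F)c[c:10]([c:4]([c:3]1[F:7])-[c:8]1[c:2](N2CC[CH2:9]2)n2ncnc2n[c:6]1[Cl:5])[F:1]`

On one side you see a benzene ring carrying fluorines. On the other you see a pyrimidine ring fused to a triazole ring, and the single bond C4-C8 joins the benzene ring to the pyrimidine ring. What kind of motion is this? What happens here is a biaryl-type turn through the plane. Every bond in the drawing stays in place, and your whole attention belongs to that turn. Where do the numbers below come from? The neural network potential OrbMol v2 yielded the energies and geometries.

Now read the atoms around the axis. Which ones stand guard there? Next to the axis, C6 bears a chlorine, C2 bears a nitrogen substituent, C3 bears a fluorine and C10 bears a fluorine. That nitrogen belongs to an azetidine ring, and the ring carbon bonded to it carries H9, the label to keep your eye on.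

The drawing leaves several questions open, and you can take them in turn. How do the rings stand against each other along the path? The twist of one ring against the other goes from about 80° in the starting form to 6° at the top of the barrier and to about 75° in the final form. At the top of the barrier the torsion C3-C4-C8-C6 comes to -177°. Which atoms have to get by each other? Going through the plane brings C3 past C2 and C10 past C6. How near do they come? Where C3 passes C2, F7···H9 closes to 2.25 Å at the top of the barrier, and where C10 passes C6, F1···Cl5 closes to 2.66 Å at the top of the barrier. Does the angle at the axis give way? The angle C3-C4-C8 is 122° in the starting form, 125° at the top of the barrier and 123° in the final form. Does the axis bond itself stretch? C4-C8 keeps the value 1.48 Å from start to end. What reference stands behind these geometries? The potential was trained to match ωB97M-V with def2-TZVPD.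

Now return to your opening question and take up the energies. Counting starts at the starting minimum, in gas-phase electronic energy. The turn demands a climb of 33.8 kcal/mol to the saddle point. The path was followed from one initial conformer. And where does the molecule finish? The end lies at 0.0 kcal/mol against the start, which counts as level. What about the other sense of turning? A turn in the opposite sense is equivalent in the drawing, as one ring is symmetric about the axis, and was not computed.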